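Groups at the reacting atoms, for later me: `C1CC1[C:9]#[N+:8][O-:1]` has a cyclopropyl ring on C9, and that carbon is triple-bonded to N8, which carries the formal plus charge, with O1 carrying the formal minus. `COC[C:2]#[CH:5]` has a methoxymethyl group on C2, attached through its methylene carbon; the other alkyne carbon, C5, is terminal and bears one hydrogen. The drawn product is `COC[c:2]1[c:9](C2CC2)[n:8][o:1][cH:5]1`. The step drawn here, read from left to right, is a 1,3-dipolar cycloaddition of a nitrile oxide to an alkyne.

Two new bonds: C9-C2 forms, and O1-C5 forms. Note the pairing. The carbon with the cyclopropyl ring bonds to the alkyne carbon with the methoxymethyl group, and the oxygen bonds to the terminal carbon, so the two substituents end up on neighbouring ring atoms, and the ring hydrogen is on the carbon next to O1. C2-C5 is drawn triple in the alkyne and is a ring bond in the product; C9-N8 is drawn triple in the other reactant and is also a ring bond in the product. The reacting atoms at the saddle point form a ring of five atoms. The drawn product carries no formal charges.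

The zero of every barrier is the separated molecules; a solvent model enters by single points alone, on the geometries optimised in the gas phase; one level serves throughout, B3LYP-D3(BJ)/def2-SVP, and the energies are electronic. In the gas phase this step's barrier is 9.5 kcal/mol; in a conductor-like polarizable continuum model of acetonitrile it is 11.2 kcal/mol, a shift of +1.7 kcal/mol with the change of medium. Across the 285 steps counted in this class, a median shift of +2.0 kcal/mol is found, and a span of +1.1 kcal/mol to +2.9 kcal/mol for eight of ten; this step is one of the counted; it lies within that span. As for a further step of this class, the estimate of the barrier in the conductor-like model of acetonitrile is the value in the gas phase plus 2.0 kcal/mol, plus or minus 0.9 kcal/mol, the span's greatest distance from the median; the margin is on the shift alone, not on how true the continuum model is. Taking this step as the case, 9.5 kcal/mol plus 2.0 kcal/mol is 11.5 kcal/mol; the calculation in the conductor-like model of acetonitrile gives 11.2 kcal/mol; the gap, 0.3 kcal/mol, lies inside the margin; had nothing been added, 1.7 kcal/mol would lie between the two.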